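The starting molecule `C[c:6]1[nH][cH:2][c:7](N)[cH:3]1` is a five-membered ring holding one nitrogen that bears a hydrogen. C6 carries a methyl group and sits next to that nitrogen. C2 is the ring carbon on the other side of the nitrogen and carries a hydrogen. C7 bears an amino group and lies between C2 and C3.

What has to happen to reach `C[C:6]12N[CH:2]1[C:7](N)=[CH:3]2`? C6 and C2 are both joined to the ring nitrogen and have no bond to each other in the reactant. In the product C6-C2 is a new bond across the ring. It cuts the ring into a three-membered ring with the nitrogen and a four-membered ring made of C6, C2, C7 and C3. Within that four-membered ring the drawn double bond stands between C7 and C3, the carbon with the amino group and its neighbour.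

Where were the structures found? The saddle point and the minima on both sides of it were optimised at B3LYP-D3(BJ)/def2-SVP, and every other level named below is a single point on those geometries.

How are the energies counted? By the convention used throughout, barriers are counted from the minimum at the reactant end of the path; unless something else is named they are given in electronic energy, in the gas phase, at B3LYP-D3(BJ)/def2-SVP.

How high is the barrier to closing C6-C2 across the ring, and what number does each level attach to it? In answer, on the geometries optimised at B3LYP-D3(BJ)/def2-SVP, the saddle point's and those of the minima on both sides, the barrier in electronic energy above the minimum at the reactant end of the path in the gas phase comes to 96.6 kcal/mol at B3LYP-D3(BJ)/def2-SVP, 96.5 kcal/mol at B3LYP/def2-SVP and 95.5 kcal/mol at M06-2X/def2-TZVP.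

What separates the two ends of the path? At the geometry's own level the calculation finds a 70.4 kcal/mol reaction energy in electronic energy between the minima at the two ends of the path at B3LYP-D3(BJ)/def2-SVP in the gas phase. With the dispersion term left out, the result is a 69.9 kcal/mol reaction energy in electronic energy between the minima at the two ends of the path at B3LYP/def2-SVP//B3LYP-D3(BJ)/def2-SVP in the gas phase. The third level yields a 65.0 kcal/mol reaction energy in electronic energy between the minima at the two ends of the path at M06-2X/def2-TZVP//B3LYP-D3(BJ)/def2-SVP in the gas phase.

What does the dispersion term do to the barrier? Here at B3LYP-D3(BJ)/def2-SVP, in electronic energy, the D3(BJ) dispersion term moves the barrier, counted from the minimum at the reactant end of the path, by 0.1 kcal/mol, which counts as about the same.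

What is the shift at the remaining level against the geometry's own? For this saddle point, going from B3LYP-D3(BJ)/def2-SVP to M06-2X/def2-TZVP//B3LYP-D3(BJ)/def2-SVP, in electronic energy in the gas phase, lowers the barrier, counted from the minimum at the reactant end of the path, by 1.1 kcal/mol.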